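`COC[C:6]1=[CH:2][N:5](C(=O)OC)[CH2:7]1`

A methoxymethyl group sits on C6 of the reactant and a methoxycarbonyl group sits on N5, while C2 carries one hydrogen and C7 carries two. The reactant holds one ring of four atoms. Its atoms in order are C6, C2, N5 and C7, with a double bond between C6 and C2 and single bonds elsewhere. The reaction as drawn is `COC[C:6]1=[CH:2][N:5](C(=O)OC)[CH2:7]1>>COC[C:6](/[CH:2]=[N:5]/C(=O)OC)=[CH2:7]`. The step drawn here, read from left to right, is a ring opening of N-acyl-2-azetines to N-acyl-1-azadienes.

One bond breaks as drawn: N5-C7. The ring is then gone, and the drawn product is an open chain. N5-C2 rises to a double bond, C6-C7 rises to a double bond, and C2-C6 drops to a single bond. N5 has three neighbours in the reactant: C2, C7 and the carbonyl carbon. In the drawn product it has two: C2 and that carbonyl carbon. C7 ends up as a methylene joined to C6 alone. The methoxymethyl group stays on C6. Neither the methoxy oxygens nor the carbonyl group are among the atoms that carry labels.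

Energies and bond orders along the path come next. For all of them, what follows is electronic energy at B3LYP-D3(BJ)/def2-SVP in the gas phase, with each barrier counted from the minimum at the reactant end of the path, wherever nothing else is named. Charges are IAO charges and bond orders are Wiberg bond orders in the IAO basis. The path has a single stage. What length and bond order does N5-C7 have at the first point worth looking at? Once 49% of the stretch of the path in which the bonds change lies behind, the electronic energy at B3LYP-D3(BJ)/def2-SVP in the gas phase has come to 31.7 kcal/mol above the minimum at the reactant end of the path; N5-C7 measures 2.01 Å (bond order 0.61).

Where does the transition state lie? The transition state comes at 54% of the stretch of the path in which the bonds change.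

How high is that saddle point? The climb comes out as a 32.1 kcal/mol barrier in electronic energy above the minimum at the reactant end of the path at B3LYP-D3(BJ)/def2-SVP in the gas phase. Beside it stands a 33.9 kcal/mol barrier in electronic energy above the minimum at the reactant end of the path at ωB97M-V/def2-TZVP//B3LYP-D3(BJ)/def2-SVP in the gas phase.

How far has the breaking bond changed at the transition state? At the transition state the breaking bond stands at 48% of its change in bond order; under 40% counts as early and over 60% as late, so it is central; the per cent of the stretch measures something else, the place on the way.

At what place on the path is the breaking bond half changed? N5-C7 is half changed at 56% of the stretch of the path in which the bonds change.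

Then N5-C7 once more. Once 73% of the stretch of the path in which the bonds change lies behind, the electronic energy at B3LYP-D3(BJ)/def2-SVP in the gas phase has come to 27.6 kcal/mol above the minimum at the reactant end of the path; N5-C7 measures 2.19 Å (bond order 0.30).

From the point at 73% of that stretch the energy has 39.7 kcal/mol yet to fall to the minimum at the product end of the path. The calculation gives a -12.1 kcal/mol reaction energy in electronic energy between the minima at the two ends of the path at B3LYP-D3(BJ)/def2-SVP in the gas phase.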